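What happens, bond by bond, when this azide meets this alkyne?

Start with the bonds, and read them off the reaction as drawn: `C=C[N:1]=[N+:5]=[N-:9].CCC[C:6]#[C:7]C>>C=C[n:1]1[n:5][n:9][c:7](C)[c:6]1CCC`. Two bonds form, and none breaks. N1-C6 forms between the azide nitrogen that carries the vinyl group and the alkyne carbon that carries the propyl chain. N9-C7 forms between the terminal nitrogen of the azide and the alkyne carbon that carries the methyl group.

Now look at what stays. N5 stays joined to N1 and to N9, and on the left of the arrow it carries a formal positive charge while N9 carries a formal negative one. C6 and C7 stay joined as well: a triple bond on the left, a ring bond on the right. The vinyl group stays on N1, and the propyl and methyl groups stay on their carbons. The product holds a ring of five atoms, three of them nitrogen and two of them carbon, and as drawn it carries no formal charges.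

The step drawn here, read from left to right, is a 1,3-dipolar cycloaddition of an azide to an alkyne.

The drawing gives us which atoms end up joined. It leaves open how much energy the journey takes and where along it the transition state lies, and those are the things to follow now. Two conventions come in here. Here the level is B3LYP-D3(BJ)/def2-SVP in the gas phase, energies are told in electronic energy and a barrier is measured from the complex of the two partners, save where something else is named. In the same way, the bond orders are of Wiberg's kind, in the IAO basis and the charges are IAO charges.

Keep your eyes on two pairs of atoms, N1 with C6 and N9 with C7. The point at 26% of the stretch of the path in which the bonds change has an electronic energy at B3LYP-D3(BJ)/def2-SVP in the gas phase of 20.3 kcal/mol above the complex of the two partners, with 2.28 Å for N1-C6 (bond order 0.21), 2.19 Å for N9-C7 (0.26).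

Where does the transition state lie? The transition state is reached at 29% of the stretch of the path in which the bonds change. How high is it? The calculation finds a barrier that comes to 20.4 kcal/mol above the complex of the two partners, in electronic energy at B3LYP-D3(BJ)/def2-SVP in the gas phase. Beside that number stands a barrier that comes to 25.2 kcal/mol above the complex of the two partners, in electronic energy at ωB97M-V/def2-TZVP//B3LYP-D3(BJ)/def2-SVP in the gas phase.

How far have the two forming bonds come at that saddle point? The two forming bonds have made 22% of their change in bond order at the transition state, on average: by that measure (under 40% early, over 60% late) it is early; where it lies on the way, in per cent of the stretch, is another measure. The path has a single stage.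

Now go past the transition state and stay with the same atoms. How long are N1-C6 and N9-C7 on the other side of it, and what are their bond orders there? The point at 74% of the stretch of the path in which the bonds change has an electronic energy at B3LYP-D3(BJ)/def2-SVP in the gas phase of 13.9 kcal/mol below the complex of the two partners, with 1.81 Å for N1-C6 (bond order 0.83), 1.51 Å for N9-C7 (1.04).

The path goes on beyond the point at 74% of that stretch: the energy there is still 49.0 kcal/mol above the minimum at the product end of the path. For the step as a whole, the calculation gives a -62.9 kcal/mol reaction energy between the minima at the two ends of the path, in electronic energy at B3LYP-D3(BJ)/def2-SVP in the gas phase.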